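How much does the barrier of this step depend on what surrounds the reacting molecules?

The bonds change in a ring of five atoms at the saddle point, and all five carry labels in the reaction as drawn: `N#CC[C:5](CC#N)=[S+:2][O-:3].C[C:1]#[C:6]C(F)F>>C[C:1]1=[C:6](C(F)F)[O:3][S:2][C:5]1(CC#N)CC#N`. Let us take it slowly and go round the atoms in order: C5, S2, O3, C6, C1, and back to C5.

Three of these atoms come from `N#CC[C:5](CC#N)=[S+:2][O-:3]`. In that partner, C5 carries two cyanomethyl groups and a double bond to S2, and S2 is joined to O3. The drawing puts a formal plus charge on S2 and a formal minus charge on O3. The other two atoms are the alkyne carbons of `C[C:1]#[C:6]C(F)F`: C1 bears a methyl group, C6 bears a difluoromethyl group, and a triple bond joins them.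

Now look at the open ends. The three-atom unit ends in C5 and O3, and the alkyne offers C1 and C6. Two bonds form: C5-C1 and O3-C6. The labels tell you which end meets which: O3 ends up on the carbon with the difluoromethyl group, and C5 ends up on the carbon with the methyl group. C1-C6 drops to a double bond, and C5-S2 drops to a single bond. The product `C[C:1]1=[C:6](C(F)F)[O:3][S:2][C:5]1(CC#N)CC#N` carries no formal charges, and in its ring S2 is bonded to both O3 and C5.

Each number in a solvent rests on single points at the gas-phase geometries, in electronic energy at B3LYP-D3(BJ)/def2-SVP, and is set against the gas phase; the barrier is counted from the complex of the two partners; up to 0.5 kcal/mol counts as about the same. For this step the calculation gives a barrier of 22.9 kcal/mol in the gas phase. In the product as drawn, C5 keeps both cyanomethyl groups. In the conductor-like model acetonitrile raises the barrier by 0.1 kcal/mol and toluene raises it by 0.1 kcal/mol: both count as about the same as in the gas phase. The methyl group stays on C1 as drawn. In SMD acetonitrile raises the barrier by 0.1 kcal/mol and toluene raises it by 0.6 kcal/mol: the first counts as about the same as in the gas phase. The difluoromethyl group stays on C6 as drawn. For each solvent the two continuum models, the conductor-like one and SMD, give barriers within 0.5 kcal/mol of each other. The charges are IAO charges. The labelled atoms are the alkyne carbons C1 and C6, the carbon C5, the sulfur S2 and the oxygen O3: at them C5-C1 and O3-C6 form, C5-S2 drops to a single bond and C1-C6 drops to a double bond. At the transition state the labelled atoms bear 0.47 e less charge, signs aside, than at the reactant end of the path. Take 100 steps computed alike whose labelled atoms bear over 0.10 e less charge, signs aside, at the transition state: acetonitrile in the conductor-like model lowers the barrier in 31 of them, leaves it about the same in 35 and raises it in 34; this step is among the 35 with about the same barrier; in SMD acetonitrile leaves this step's barrier about the same.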